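Take the ring of six atoms in which the bonds change, and put your finger on each of them. Four come from the diene `C[C:2]([CH:1]=[CH2:7])=[CH2:4]`: the chain runs C7, C1, C2, C4, and the methyl group is attached to C2. The other two come from `O=C(C(F)(F)F)[CH:5]=[CH2:8]`: C8 is the methylene end, and C5 carries the trifluoroacetyl group.

Where is the fork? You have two ways to pair the ends. In the para paths, C7-C5 forms and C4-C8 forms, as in `C[C:2]([CH:1]=[CH2:7])=[CH2:4].O=C(C(F)(F)F)[CH:5]=[CH2:8]>>C[C:2]1=[CH:1][CH2:7][C@@H:5](C(=O)C(F)(F)F)[CH2:8][CH2:4]1`. In the meta paths, C7-C8 forms and C4-C5 forms, as in `C[C:2]([CH:1]=[CH2:7])=[CH2:4].O=C(C(F)(F)F)[CH:5]=[CH2:8]>>C[C:2]1=[CH:1][CH2:7][CH2:8][C@@H:5](C(=O)C(F)(F)F)[CH2:4]1`. Whichever pairing you take, C1-C2 rises to a double bond, while C7-C1 drops to a single bond, C2-C4 drops to a single bond and C5-C8 drops to a single bond. Each pairing then goes by two names, endo and exo, and that gives you four paths. Look at where they end: the endo para and exo para paths both reach `C[C:2]1=[CH:1][CH2:7][C@@H:5](C(=O)C(F)(F)F)[CH2:8][CH2:4]1`, the endo meta path reaches `C[C:2]1=[CH:1][CH2:7][CH2:8][C@@H:5](C(=O)C(F)(F)F)[CH2:4]1`, and the exo meta path reaches `C[C:2]1=[CH:1][CH2:7][CH2:8][C@H:5](C(=O)C(F)(F)F)[CH2:4]1`, and those two meta products are mirror images, but the configuration drawn at C5 is arbitrary, as each path gives both enantiomers.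

What do you need to ask? How far have the new bonds come at each transition state? How high is each barrier? Which new bond has come further on each path? Keep those three questions in front of you, and walk each path in turn.

A word on terms for the walk: charges are IAO charges and bond orders are Wiberg bond orders in the IAO basis, at B3LYP-D3(BJ)/def2-SVP.

Along the endo para path, the ring closes through C7-C5 and C4-C8. The two forming bonds have made 30% of their change in bond order on average at the transition state of the endo para path. The exo para path closes through those very bonds under its other name. The two forming bonds have made 34% of their change in bond order on average at the transition state of the exo para path. Turn to the endo meta path, with C7-C8 and C4-C5 closing the ring. The two forming bonds have made 32% of their change in bond order on average at the transition state of the endo meta path. The exo meta path closes through those bonds as well. The two forming bonds have made 35% of their change in bond order on average at the transition state of the exo meta path.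

Now the heights. What follows is electronic energy at ωB97M-V/def2-TZVP on geometries from B3LYP-D3(BJ)/def2-SVP in the gas phase wherever nothing else is named, with each barrier counted from the separated molecules. Set the four paths in a row: in rising order of the barrier in electronic energy above the separated molecules at ωB97M-V/def2-TZVP//B3LYP-D3(BJ)/def2-SVP in the gas phase: the endo para path, 11.1 kcal/mol, and the endo meta path, 11.4 kcal/mol, about the same; the exo para path, 14.2 kcal/mol, and the exo meta path, 15.2 kcal/mol, about the same. Look closely at the two endo paths: the barrier in electronic energy above the separated molecules at ωB97M-V/def2-TZVP//B3LYP-D3(BJ)/def2-SVP in the gas phase of the endo para path and that of the endo meta path lie 0.3 kcal/mol apart, which counts as about the same. The endo para path and the endo meta path lie too close to name a winner. Now bring in the exo para path: the barrier in electronic energy above the separated molecules at ωB97M-V/def2-TZVP//B3LYP-D3(BJ)/def2-SVP in the gas phase of the endo para path lies 3.1 kcal/mol below that of the exo para path. And the exo meta path: the barrier in electronic energy above the separated molecules at ωB97M-V/def2-TZVP//B3LYP-D3(BJ)/def2-SVP in the gas phase of the endo para path lies 4.1 kcal/mol below that of the exo meta path.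

Do the products set the paths apart? In rising order of the reaction energy in electronic energy between the separate, relaxed molecules of the two sides at ωB97M-V/def2-TZVP//B3LYP-D3(BJ)/def2-SVP in the gas phase: the endo para path, -47.3 kcal/mol, and the exo para path, -47.3 kcal/mol, and the endo meta path, -47.2 kcal/mol, and the exo meta path, -47.2 kcal/mol, about the same.

What about the transition states themselves? How evenly do the two new bonds grow on each path? In rising order of the synchronicity at the transition state: the endo para path, 0.48, and the endo meta path, 0.50, about the same; the exo para path, 0.59; the exo meta path, 0.65. Which new bond has come further? Take the para pair: at the transition state of the endo para path, C7-C5 is less advanced than C4-C8, and C4-C8 is further along than C7-C5 at the transition state of the exo para path. Now the meta pair: at the transition state of the endo meta path, C4-C5 is less advanced than C7-C8, and at the transition state of the exo meta path, C4-C5 is less advanced than C7-C8.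

And where along the road do you find these saddle points? The transition state is early in all four paths.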